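`C[CH:5]=[C:3]=O.O[C:7](O)=[O:9]`

Which bonds have to be made and broken between C5, C3, C7 and O9 in `C[CH:5]=[C:3]=O.O[C:7](O)=[O:9]>>C[CH:5]1[C:3](=O)[O:9][C:7]1(O)O`?

The bonds that change in this step: a carbon-carbon bond forms, a carbon-oxygen bond forms, a carbon-carbon double bond becomes a single bond and a carbon-oxygen double bond becomes a single bond; the members of its class, steps that start from two molecules, drawn from a public data set and recomputed here, share this pattern. The sorting looks at the changing bonds and at which of them share an atom, at nothing beyond in the molecules; the members hold up to 10 non-hydrogen atoms.

What does each molecule bring to these changes? One molecule is methylketene, `C[CH:5]=[C:3]=O`. C3 is its central carbon, with a double bond to its oxygen and a double bond to C5. C5 bears the methyl group and one hydrogen. The other molecule is carbonic acid, `[O:9]=[C:7](O)O`. C7 bears two hydroxyl groups and a double bond to O9.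

Which atom joins which? C5-C7 forms between the methyl-bearing carbon of the ketene and the central carbon of the acid. C3-O9 forms between the central carbon of the ketene and the doubly bonded oxygen of the acid. C5-C3 drops to a single bond, and C7-O9 drops to a single bond.

What shape do the reacting atoms take at the saddle point? They form a ring of four atoms.

What is new in the product? The product, `C[CH:5]1[C:3](=O)[O:9][C:7]1(O)O`, holds a ring of four atoms, C5, C3, O9 and C7, with O9 as its one oxygen. C3 now bears a carbonyl oxygen and the ring oxygen, C7 bears the ring oxygen and two hydroxyl groups, and C5 bears the methyl group and one hydrogen between its two ring bonds.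

Counted from the separated molecules: electronic energies, gas phase, geometries from B3LYP-D3(BJ)/def2-SVP throughout.

-0.7 kcal/mol: by so much this step's barrier moves from M06-2X/def2-TZVP, 34.1 kcal/mol, to ωB97M-V/def2-TZVP, 33.4 kcal/mol. The 193 steps of its class computed alike show -1.5 kcal/mol in the median for that change, eight of ten between -2.3 kcal/mol and -0.9 kcal/mol: this step lies over the upper end of that span. For a next step of this class computed alike, add the class's median to its barrier at M06-2X/def2-TZVP and allow 0.8 kcal/mol either way for the barrier at ωB97M-V/def2-TZVP: it held in eight of ten or more of these steps. Left as it stands, this step's 34.1 kcal/mol at M06-2X/def2-TZVP lies 0.7 kcal/mol from its barrier at ωB97M-V/def2-TZVP; adding the median gives 32.6 kcal/mol and leaves 0.8 kcal/mol: within the allowance; here the barrier at M06-2X/def2-TZVP taken as it is lies nearer than the sum; the allowance is the longer of the span's two sides from the median, so a step beyond the end nearer the median can still lie within the allowance. This step belongs to the 193 steps counted.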